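I start with what is drawn. The reactant is `C1C[C@H](C2CC2)O1`, with labels `C1C[C@H:7]([CH:9]2CC2)[O:5]1`. C7 is a carbon of a four-membered ring. Its ring neighbours are the oxygen O5 and a methylene group. Outside the ring it carries the hydrogen H7 and the carbon C9. C9 belongs to a three-membered carbon ring. The products are `[C-]1=[O+]CC1` and `C1CC1`.

Now the bonds. C9-C7 breaks. C7-H7 breaks. C9-H7 forms. So H7 moves from C7 to C9, and the two rings part. The reacting atoms C7, H7 and C9 make a ring of three atoms at the transition state. C7 is left with two neighbours only, and in the drawn product C7-O5 rises to a double bond, with a formal negative charge on C7 and a positive one on O5.

What would one expect from the structures alone? The forecaster reasoned that two bonds are given up while a single new one is gained. It reasoned that help from the lone pair on O5 could repay only a part of that cost. The forecaster thought that the opposite direction should need next to no activation, so the barrier should lie just above the reaction energy. The forecaster argued that so costly a step should have a late transition state. It reasoned that the carbon-carbon bond should lengthen before the hydrogen shift gets going. The forecaster expected no hidden intermediate, and it expected one continuous motion.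

I need my conventions next. For energies, barriers are counted from the minimum at the reactant end of the path; unless something else is named they are given in electronic energy, in the gas phase, at B3LYP-D3(BJ)/def2-SVP. For the bonds, bond orders are Wiberg bond orders in the IAO basis and charges are IAO charges.

I walk the path from the reactant end. I look at the triangle C7, H7, C9 and ask where the three atoms stand. The calculation gives that at 1% of the stretch of the path in which the bonds change the electronic energy at B3LYP-D3(BJ)/def2-SVP in the gas phase is 37.7 kcal/mol above the minimum at the reactant end of the path, with C9-H7 at 2.42 Å (bond order 0.00), C7-H7 at 1.10 Å (0.94), C9-C7 at 2.00 Å (0.83).

Where is the top? The calculation gives that the transition state comes at 38% of the stretch of the path in which the bonds change. On the position, the blind forecast that the transition state would be late does not hold: judged by how far the bond changes have come, the transition state is early.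

How high is it? The calculation gives an 86.2 kcal/mol barrier in electronic energy above the minimum at the reactant end of the path at B3LYP-D3(BJ)/def2-SVP in the gas phase. Right beside it stands a 90.6 kcal/mol barrier in electronic energy above the minimum at the reactant end of the path at ωB97M-V/def2-TZVP//B3LYP-D3(BJ)/def2-SVP in the gas phase. On the height, the blind forecast of 82.0 kcal/mol for the barrier in electronic energy above the minimum at the reactant end of the path at B3LYP-D3(BJ)/def2-SVP in the gas phase came out 4.2 kcal/mol too low.

Next I ask about the sequence of the bonds. For the carbon-carbon bond, C9-C7 reaches half of its change at 39% of the stretch of the path in which the bonds change. For the old bond to hydrogen, C7-H7 reaches half of its change at 43% of that stretch. On the sequence, the blind forecast that C9-C7 would change before C7-H7 along the path stays open: the calculation does not settle it.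

Does the path pause anywhere? On its shape, the forecast that the path would run in one stage holds: along the path the bonds change in one stage.

Now the far end. I look at the same three atoms again, and at where H7 sits. The calculation gives that at 99% of the stretch of the path in which the bonds change the electronic energy at B3LYP-D3(BJ)/def2-SVP in the gas phase is 68.8 kcal/mol above the minimum at the reactant end of the path, with C9-H7 at 1.09 Å (bond order 0.89), C7-H7 at 1.98 Å (0.07), C9-C7 at 2.89 Å (0.06). At this level, counted from the far end, the opposite direction needs more activation than the forecaster expected.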